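What changes between the two sides of `COC(=O)c1cc[c:8]([O:3]/[CH:4]=[N:7]/C)nc1>>COC(=O)c1cc[c:8]([N:7](C)[CH:4]=[O:3])nc1`, and what does the calculation give for that step? C8-N7, a new bond between a ring carbon and the imine nitrogen, has to be made, and C8-O3, the bond between that same ring carbon and the oxygen of the side chain, has to be broken. As drawn, from left to right, this step is a Chapman rearrangement. The reactant `C/[N:7]=[CH:4]/[O:3][c:8]1ccc(C(=O)OC)cn1` is one neutral molecule built on a pyridine ring, a six-membered ring with one ring nitrogen, and C8 is the ring carbon next to that nitrogen. The methyl ester group stands on the ring carbon opposite C8. O3 links C8 to C4. C4 bears one hydrogen and is joined to N7 by a double bond, and N7 bears a methyl group. The product `COC(=O)c1cc[c:8]([N:7](C)[CH:4]=[O:3])nc1` is one neutral molecule as well, an isomer of the reactant and a formamide, with N7 as its amide nitrogen and O3 as its carbonyl oxygen. O3-C4 rises to a double bond, and C4-N7 drops to a single bond. The chain of O3, C4 and N7 is bonded to C8 at its O3 end on the reactant side and at its N7 end on the product side. Each reaction energy is the difference between the reactant and the product, each at its lowest located minimum: what the product side has, less what the reactant side has; throughout this class one molecule becomes another; geometries, harmonic frequencies and energies are all computed at B3LYP-D3(BJ)/def2-SVP in the gas phase. The correction of this step is +0.8 kcal/mol: its reaction energy is -24.5 kcal/mol in electronic energy and -23.7 kcal/mol with zero-point energy. The correction is a change in zero-point energy, the energy that every vibration keeps even at absolute zero: no molecule is gained or lost here, so the correction reflects stiffer or softer vibrations, not more or fewer of them. Over 14,077 computed steps of every class in which one molecule becomes another (up to 26 non-hydrogen atoms), the median correction is 0.0 kcal/mol, four in five from -0.9 kcal/mol to +1.8 kcal/mol; where no class is known, nothing is added to the electronic reaction energy; keep a margin of 1.8 kcal/mol. Narrowed to this class (151 counted steps) the median correction is +0.6 kcal/mol and four in five fall between +0.3 kcal/mol and +0.8 kcal/mol; the step told here stands at the upper end of that range. The finer rule puts the reaction energy with zero-point energy of a further step of the class at its electronic reaction energy plus 0.6 kcal/mol, margin 0.3 kcal/mol, that range's farthest reach from its median; the margins told here describe the correction's spread, not the reaction energy's accuracy. This step by the coarser rule: -24.5 kcal/mol unchanged, against -23.7 kcal/mol from the calculation, a gap of 0.8 kcal/mol, inside that rule's margin of 1.8 kcal/mol. By the class's rule the estimate is -24.5 kcal/mol plus 0.6 kcal/mol, or -23.9 kcal/mol: a gap of 0.2 kcal/mol to the computed -23.7 kcal/mol, inside that rule's margin of 0.3 kcal/mol; on this step the class's rule is the closer of the two.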